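`[F:3][C:9][F:8].CC(C)(c1ccoc1)[C:7]#[CH:4]`

Note to self: read the drawn groups before anything else. C9 is the carbene carbon and carries two fluorines, F3 and F8. C4 is the terminal carbon of the alkyne and bears one hydrogen. C7 is the internal alkyne carbon. Next to C7 sits a carbon with two methyl groups and a furan ring on it.

As drawn: `[F:3][C:9][F:8].CC(C)(c1ccoc1)[C:7]#[CH:4]>>CC(C)(c1ccoc1)[C:7]1=[CH:4][C@:9]1([F:3])[F:8]`.

As drawn, from left to right, this step is an addition of a singlet carbene to an alkyne (a cyclopropene forms).

Two bonds form: C9-C4 and C9-C7. The bond C4-C7 is drawn triple on the left and double on the right. The product as drawn holds a three-membered ring.

From the structures one would expect a real barrier to this addition. The forecaster reasoned that the fluorine lone pairs would donate into the empty orbital on C9 and leave the carbene less eager. It argued that a triple bond would be a poorer partner than a double bond. Both factors should push the barrier upward.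

The forecaster reasoned that the carbene would attack as an electrophile. It thought that a partial positive charge should sit best on C7 beside the alkyl group. It concluded that C9-C4 would develop earlier and that C9-C7 would close afterward. The forecaster reasoned that a stabilised carbene should give a transition state that is not very early, and it judged that position central. It expected one stage, a single continuous descent to the ring.

Now the path, in the calculation. The setting, unless another is named: electronic energy, B3LYP-D3(BJ)/def2-SVP, the gas phase, with a barrier measured from the complex of the two partners. Bond orders are Wiberg bond orders in the IAO basis and charges are IAO charges.

For C9 and its distances to C4 and C7, the point at 2% of the stretch of the path in which the bonds change has an electronic energy at B3LYP-D3(BJ)/def2-SVP in the gas phase of 4.2 kcal/mol above the complex of the two partners, with 2.83 Å for C9-C4 (bond order 0.07), 2.59 Å for C9-C7 (0.06).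

Where does the transition state lie? The transition state lies at 43% of the stretch of the path in which the bonds change. The blind forecast that the transition state would be central does not hold: early or late is judged here by the bond orders: on average the two forming bonds have come 36% of their way at the transition state (early under 40%, late over 60%), which makes it early; the place on the way, in per cent of the stretch, is a second measure.

The climb to that saddle point comes out as a barrier of 14.9 kcal/mol at ωB97M-V/def2-TZVP//B3LYP-D3(BJ)/def2-SVP in the gas phase, in electronic energy, above the complex of the two partners. Beside it stands a barrier of 9.9 kcal/mol at B3LYP-D3(BJ)/def2-SVP in the gas phase, in electronic energy, above the complex of the two partners. The blind forecast of 13.0 kcal/mol for the barrier in electronic energy above the complex of the two partners at B3LYP-D3(BJ)/def2-SVP in the gas phase was 3.1 kcal/mol too high.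

Do C9-C4 and C9-C7 change together or one after the other? The blind forecast that C9-C4 would change before C9-C7 along the path has the numbers leaning against it: they put C9-C7 ahead, though not by enough on every measure for a firm call. Per bond, C9-C4 is half changed at 54% of the stretch of the path in which the bonds change, and C9-C7 is half changed at 48% of that stretch.

On the shape of the path, the blind forecast that the path would run in one stage holds: the path runs in one stage.

Then C9-C4 and C9-C7 again: the point at 51% of the stretch of the path in which the bonds change has an electronic energy at B3LYP-D3(BJ)/def2-SVP in the gas phase of 9.0 kcal/mol above the complex of the two partners, with 2.40 Å for C9-C4 (bond order 0.47), 1.81 Å for C9-C7 (0.57).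

At 51% of that stretch the path is not yet at its end: the energy there lies 61.9 kcal/mol above the minimum at the product end of the path. The whole step carries a reaction energy of -52.9 kcal/mol at B3LYP-D3(BJ)/def2-SVP in the gas phase, in electronic energy, between the minima at the two ends of the path.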